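How high is the barrier for `CS[C:9](=[S:6])[O:3][C:4](C)(CC(F)(F)F)[CH3:8]>>CS[C:9]([SH:6])=[O:3].C[C:4](CC(F)(F)F)=[CH2:8]`, and what does its transition state look like?

The forecaster pictured a ring of six atoms at the transition state, with S6 taking H8 from C8. As drawn, from left to right, this step is a Chugaev elimination.

Let us read the drawing together before any numbers come in. C4 carries three carbon groups: two methyl groups, one of which is C8, and a chain that ends in the trifluoromethyl group. O3 links C4 to C9, and C9 bears S6 and a methylthio group. On the right-hand side, H8-S6 forms, and H8-C8 and C4-O3 break. C8-C4 rises to a double bond, O3-C9 rises to a double bond, and C9-S6 drops to a single bond.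

Now for the forecaster's reasoning on the height. The forecaster reasoned that a tertiary C4 would be well stabilized as C4-O3 lengthened and took on partial positive character. That should bring the barrier down somewhat. The forecaster argued that the trifluoromethyl group should withdraw electron density and push the barrier back up. That effect should fade with distance. The hydrogen on C8 was thought to have no special activation. The forecaster judged that these effects would partly offset one another, and it guessed a single figure for the barrier.

The forecaster then guessed one length for C4-O3 at the transition state and another for H8-S6. It expected H8-S6 to be still considerably longer than the finished bond. The forecaster concluded that the transition state would be central, with the breaking and forming bonds roughly level in their progress.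

Let us take your first question, the height. What follows is enthalpy at ωB97M-V/def2-TZVP on geometries from B3LYP-D3(BJ)/def2-SVP in the gas phase, with each barrier counted from the reactant at its lowest located minimum, wherever nothing else is named. In the calculation, on the geometries optimised at B3LYP-D3(BJ)/def2-SVP, the saddle point's and those of the minima on both sides, the barrier in enthalpy above the reactant at its lowest located minimum in the gas phase comes to 26.4 kcal/mol at B3LYP-D3(BJ)/def2-SVP, 26.7 kcal/mol at B3LYP-D3(BJ)/6-31G(d), 33.5 kcal/mol at M06-2X/def2-TZVP, 32.4 kcal/mol at ωB97X-D/def2-SVP and 32.0 kcal/mol at ωB97M-V/def2-TZVP. The blind forecast of 33.0 kcal/mol for the barrier in enthalpy above the reactant at its lowest located minimum at ωB97M-V/def2-TZVP//B3LYP-D3(BJ)/def2-SVP in the gas phase turned out 1.0 kcal/mol too high, which counts as a hit. For the balance of the whole step, the calculation has a reaction energy of 7.3 kcal/mol between the separate, relaxed molecules of the two sides, in enthalpy at ωB97M-V/def2-TZVP//B3LYP-D3(BJ)/def2-SVP in the gas phase.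

Your second question takes us to the saddle point, which has a single imaginary frequency of 316i cm-1. The optimised structure also has an angle H8-C8-C4-O3 of 2° at the transition state.

Take the carbon-oxygen bond now: the reactant has C4-O3 at 1.47 Å at the reactant end of the path, and the saddle point has C4-O3 at 2.22 Å at the transition state. The forecast of 2.05 Å for C4-O3 turned out 0.17 Å too short.

Over on the sulfur, the finished product has H8-S6 at 1.36 Å at the product end of the path, and the saddle point has H8-S6 at 1.84 Å at the transition state. The forecast of 1.70 Å for H8-S6 turned out 0.14 Å too short.

The remaining bond of the three, the one from hydrogen to carbon, comes with H8-C8 at 1.10 Å at the reactant end of the path and H8-C8 at 1.23 Å at the transition state.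

Lengths are one measure, and bond orders are another. The bond orders are of Wiberg's kind, in the IAO basis and the charges are IAO charges, at B3LYP-D3(BJ)/def2-SVP. The three bonds that form or break show a bond order of 0.30 for H8-S6 at the transition state, a bond order of 0.61 for H8-C8 and a bond order of 0.20 for C4-O3. Around the ring, the calculation has a bond order of 1.31 for C8-C4, a bond order of 1.55 for O3-C9 and a bond order of 1.28 for C9-S6.

How far has each bond come? C4-O3 has made 76% of its change in bond order. H8-C8 has made 37% of its change in bond order. H8-S6 has made 32% of its change in bond order. The bonds are less level in their progress than the forecaster guessed, with C4-O3 well ahead of the other two. On average the three forming and breaking bonds stand at 48% of their change in bond order. The blind forecast that the transition state would be central holds: this is a central transition state.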